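We have three species on the left of the board and three on the right: `C=C(C)[C@@H]1CC[C@@]2(C)C=C[C@@](C)([OH:1])C=C2C1.CN(C)c1cc[n+:9]([C:2](C)=O)cc1.CC(=O)[O-:8]>>C=C(C)[C@@H]1CC[C@@]2(C)C=C[C@@](C)([O:1][C:2](C)=O)C=C2C1.CC(=O)[OH:8].CN(C)c1cc[n:9]cc1`. Let us read them slowly. The substrate `C=C(C)[C@@H]1CC[C@@]2(C)C=C[C@@](C)([OH:1])C=C2C1` carries O1 and H1 as a hydroxyl group, on a ring carbon that also bears a methyl group. The acetyl dimethylaminopyridinium `C[C:2](=O)[n+:9]1ccc(N(C)C)cc1` has the acetyl carbon C2 bonded to the ring nitrogen N9, and N9 carries the formal positive charge. The acetate `CC(=O)[O-:8]` carries the formal negative charge on O8. On the right, O1 bears the acetyl group, O8 bears the former H1, and N9 is a neutral ring nitrogen. So O1-C2 and H1-O8 form, while C2-N9 and O1-H1 break. In kind, the step is an acyl transfer from an acyl pyridinium ion to an alcohol, with a carboxylate taking the proton.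

Let us begin with a forecast made from the drawing alone. The forecaster had the drawings, the bonds that change, the method and the questions, but no number. The forecaster pictured one concerted event in the gas phase. O1 would attack C2, the acetate would take H1 and N9 would depart. The forecaster reasoned that a tightly bound ion pair would cost some barrier. It reasoned that the fully substituted carbon beside O1 would add to the cost of reaching a tetrahedral C2. Against this, the electrophilic acyl group should help, and the good neutral leaving group should help too. The loss of charge should supply a strong driving force. The forecaster judged the barrier from these opposing terms.

For the geometry, the forecaster pictured a nearly tetrahedral C2 at the transition state. The forecaster thought the pyridinium bond weak, so C2-N9 should be clearly elongated. The forecaster expected O1-C2 to be well formed but longer than a normal single bond.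

Now we turn to the calculation. Energies and coordinates were taken from a neural network potential, OrbMol v2. The potential was fitted to ωB97M-V with def2-TZVPD. A small network taught on like steps at the potential's target DFT level adjusted the electronic energies and left the geometries unchanged. Before any energy, we fix the setting: gas-phase electronic energy, with barriers counted from the minimum on the reactant side.

How high is the climb? We arrive at an activation barrier of 10.9 kcal/mol; the blind guess of 13.0 kcal/mol for the barrier came out 2.1 kcal/mol too high. The step as drawn comes with an energy of reaction of -16.0 kcal/mol from start to end of the path, the products lying together as one complex. The barrier counts from a single arrangement and conformer of the partners, and a lower one may exist.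

Now we look at the bonds themselves. The Wiberg bond orders were taken from GFN2-xTB. For the proton, we write down O1-H1 at 0.99 Å in the path's first minimum and O1-H1 at 1.20 Å at the transition state. On the acetate side the board gets H1-O8 at 1.21 Å in the transition structure and H1-O8 at 0.98 Å at the path's product end. The two bonds to H1 then receive their bond orders, O1-H1 with a bond order of 0.40 at the saddle point and H1-O8 with a bond order of 0.42. For the two bonds at C2 we list O1-C2 with a bond order of 0.32 and C2-N9 with a bond order of 0.80.

What are the lengths at the acetyl carbon? For the new ester bond the board holds O1-C2 at 1.36 Å at the end of the path. Beside it we write O1-C2 at 1.97 Å at the saddle point, and the forecast of 1.70 Å for O1-C2 turned out 0.27 Å too short. The bond to the ring nitrogen shows a C2-N9 separation of 1.46 Å at the start of the path and C2-N9 at 1.54 Å at the saddle point. The forecast of 1.80 Å for C2-N9 came out 0.26 Å too long. Zero-point energy is not part of the electronic energies, and a hydrogen moves in this step. The path ends with the pyridine off the carbon, and a shallow adduct in between cannot be ruled out at the reference level.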